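Here is the problem as we have it on the board. Take the reaction `[H]/[N:6]=[N:5]/OC[CH:9](O)[OH:3]>>O[C:9](CO[NH:5][NH2:6])=[O:3]`, one molecule on each side. How high is the barrier, and which of the two new bonds to nitrogen, N6-H3 or N5-H9, is further along at the transition state? On the convention: what follows is electronic energy at B3LYP-D3/TZVP in the gas phase wherever nothing else is named, with each barrier counted from the reactant as the data set optimised it on its own. The energies are the RGD1 data set's own, at B3LYP-D3/TZVP; the set assigned the saddle point to this reaction with a trained classifier and reports no path followed from it at a DFT level; bond orders and charges are ours, at B3LYP-D3(BJ)/def2-SVP on the data set's geometries.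

We begin with what the drawings show. In the reactant, C9 carries H9 and two hydroxyl groups, one of them O3 with H3 on it. A methylene group and an oxygen tie C9 to N5, and N5 is double-bonded to N6. In the product, C9 is the carbon of a carboxylic acid, and both nitrogens hold an added hydrogen. So four bonds to hydrogen change. C9-H9 breaks and N5-H9 forms. O3-H3 breaks and N6-H3 forms. C9-O3 rises to a double bond, and N5-N6 drops to a single bond. The six atoms C9, H9, N5, N6, H3 and O3 make up the ring of the transition state.

What would one say from the structures alone? The forecaster reasoned that the ring lets electrons shift round it without separating charge. It thought the tether should bring the two reacting ends near each other beforehand. The forecaster argued that the second hydroxyl group on C9 helps H9 to leave as a hydride-like hydrogen, and that the oxygen on N5 makes N5 ready to take it. It expected a step that gives off energy. The forecaster held that a hydride transfer from carbon is sluggish and should sit near its middle, with N5-H9 expected to be somewhat the shorter of the two bonds to H9.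

Now the energies. For the climb the calculation gives a 48.9 kcal/mol barrier in electronic energy at B3LYP-D3/TZVP in the gas phase (above the reactant as the data set optimised it on its own). On that height, the blind forecast of 27.0 kcal/mol for the barrier in electronic energy at B3LYP-D3/TZVP in the gas phase (above the reactant as the data set optimised it on its own) came out 21.9 kcal/mol too low. Between the two sides the calculation gives a reaction energy of -13.1 kcal/mol in electronic energy at B3LYP-D3/TZVP in the gas phase (between the molecules of the two sides, each as the data set optimised it on its own). For the way back it gives a reverse barrier of 62.0 kcal/mol in electronic energy at B3LYP-D3/TZVP in the gas phase (above the product as the data set optimised it on its own).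

Next we ask where the two hydrogens sit at the saddle point. The calculation places them with lengths of 1.67 Å for N5-H9 and 1.12 Å for N6-H3 and 1.20 Å for C9-H9 and 1.50 Å for O3-H3 at the transition state. For the bond that H9 makes: the forecast of 1.32 Å for N5-H9 came out 0.35 Å too short. For the bond that H9 gives up: the forecast of 1.38 Å for C9-H9 came out 0.18 Å too long.

Lengths of different kinds of bond are awkward to set against each other, and we turn to bond orders. A word on terms: by bond order is meant the Wiberg bond order in the IAO basis, by charge the IAO charge, at B3LYP-D3(BJ)/def2-SVP on the data set's geometries. For the hydrogen on oxygen, O3-H3 has made 70% of its change in bond order at the transition state, and N6-H3 has made 69% of its change in bond order. For the hydrogen on carbon, C9-H9 has made 28% of its change in bond order, and N5-H9 has made 25% of its change in bond order. Within each pair, O3-H3 and N6-H3 are about equally far along at the transition state, and C9-H9 and N5-H9 are about equally far along at the transition state. Between the pairs, at the transition state, N5-H9 is less advanced than N6-H3. The skeleton of the ring shows C9-O3 with a bond order of 1.28 at the transition state and N5-N6 with a bond order of 1.47. Over all four bonds to hydrogen, on average the four forming and breaking bonds stand at 48% of their change in bond order, and the saddle point is central.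

The answer: a barrier of 48.9 kcal/mol in electronic energy at B3LYP-D3/TZVP in the gas phase (above the reactant as the data set optimised it on its own); N6-H3 further along than N5-H9 at the transition state.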